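Take the bonds that have to change in `c1ccc(C[C:5]#[CH:8])nc1.C[S:9][OH:2]>>C[S@@:9]([C:5](Cc1ccccn1)=[CH2:8])=[O:2]`: C5-S9 forms, C8-H2 forms and O2-H2 breaks. Read the left side with me. S9 carries a methyl group and O2, and O2 carries H2. C5 and C8 are the two carbons of the triple bond; C8 is the terminal one, and C5 holds the methylene group that leads to the pyridine ring. On the right side, S9 is bonded to its methyl group, to C5 and, by a double bond, to O2, while the former H2 now sits on C8, and C8-C5 is drawn as a double bond. So one molecule hands its hydrogen to one alkyne carbon and its sulfur to the other. As drawn, from left to right, this step is a syn addition of a sulfenic acid to an alkyne over five centres, giving the vinyl sulfoxide.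

What do you ask of this step? How high is its barrier? And how far does that number depend on the level you pick?

The saddle point and the minima on both sides were optimised at B3LYP-D3(BJ)/def2-SVP. Every other level here is a single point on those geometries. For the energies, here the level is B3LYP-D3(BJ)/def2-SVP in the gas phase, energies are told in electronic energy and a barrier is measured from the separated molecules, save where something else is named. Your starting value is a barrier of 5.4 kcal/mol above the separated molecules, in electronic energy at B3LYP-D3(BJ)/def2-SVP in the gas phase. Take the single points in turn, and begin with a barrier of 11.0 kcal/mol above the separated molecules, in electronic energy at M06-2X/6-31G(d)//B3LYP-D3(BJ)/def2-SVP in the gas phase. Then comes a barrier of 4.6 kcal/mol above the separated molecules, in electronic energy at PBE0-D3(BJ)/def2-TZVP//B3LYP-D3(BJ)/def2-SVP in the gas phase. Last stands a barrier of 11.8 kcal/mol above the separated molecules, in electronic energy at ωB97M-V/def2-TZVP//B3LYP-D3(BJ)/def2-SVP in the gas phase.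

What separates the two sides of the drawing? You start from a reaction energy that comes to -28.5 kcal/mol between the separate, relaxed molecules of the two sides, in electronic energy at B3LYP-D3(BJ)/def2-SVP in the gas phase. The first single point brings a reaction energy that comes to -27.5 kcal/mol between the separate, relaxed molecules of the two sides, in electronic energy at M06-2X/6-31G(d)//B3LYP-D3(BJ)/def2-SVP in the gas phase. The second brings a reaction energy that comes to -38.3 kcal/mol between the separate, relaxed molecules of the two sides, in electronic energy at PBE0-D3(BJ)/def2-TZVP//B3LYP-D3(BJ)/def2-SVP in the gas phase. The third brings a reaction energy that comes to -31.8 kcal/mol between the separate, relaxed molecules of the two sides, in electronic energy at ωB97M-V/def2-TZVP//B3LYP-D3(BJ)/def2-SVP in the gas phase.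

Now back to the question you opened with: how far does each barrier stand from the value at the geometry's own level? Keep the same order. From B3LYP-D3(BJ)/def2-SVP to M06-2X/6-31G(d)//B3LYP-D3(BJ)/def2-SVP the barrier, counted from the separated molecules, rises by 5.6 kcal/mol; both barriers are in electronic energy in the gas phase. For the second single point, from B3LYP-D3(BJ)/def2-SVP to PBE0-D3(BJ)/def2-TZVP//B3LYP-D3(BJ)/def2-SVP the barrier, counted from the separated molecules, moves by 0.8 kcal/mol: the two values count as about the same; both barriers are in electronic energy in the gas phase. And for the third, from B3LYP-D3(BJ)/def2-SVP to ωB97M-V/def2-TZVP//B3LYP-D3(BJ)/def2-SVP the barrier, counted from the separated molecules, rises by 6.4 kcal/mol; both barriers are in electronic energy in the gas phase.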